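I start at the frontier orbitals of the two molecules. Partner A is `[CH:4]#[C:9]c1cc(F)cc(F)c1`, which bears C4 and C9, and partner B is `C[B:5](Cl)[Cl:8]`, which bears B5 and Cl8. Partner A has the HOMO of partner A at -7.0 eV at B3LYP-D3(BJ)/def2-SVP and the LUMO of partner A at -1.5 eV at B3LYP-D3(BJ)/def2-SVP. Partner B has the HOMO of partner B at -8.4 eV at B3LYP-D3(BJ)/def2-SVP and the LUMO of partner B at -1.1 eV at B3LYP-D3(BJ)/def2-SVP. I pair each HOMO with the other molecule's LUMO. The gap from the HOMO of partner B to the LUMO of partner A at B3LYP-D3(BJ)/def2-SVP, 6.9 eV, is larger than the gap from the HOMO of partner A to the LUMO of partner B at B3LYP-D3(BJ)/def2-SVP, 5.9 eV. That is my starting point, and I hold on to it.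

Now the structures. The step as drawn is `Fc1cc(F)cc([C:9]#[CH:4])c1.C[B:5](Cl)[Cl:8]>>C[B:5](Cl)/[C:9](c1cc(F)cc(F)c1)=[CH:4]\[Cl:8]`. The step drawn here, read from left to right, is a haloboration of an alkyne, boron and the halogen adding to one side over four centres.

I read off the atoms. C9 carries the phenyl ring with its two fluorines. C4 is the alkyne end and carries hydrogen. B5 carries a methyl group and two chlorines, and one of these chlorines is Cl8. Two bonds form, C9-B5 and C4-Cl8. One bond breaks, B5-Cl8. C9-C4 is drawn triple on the left and double on the right.

That gives me my questions. How long are these three bonds at the saddle point? How far has each one come? What does Cl8 do between B5 and C4? How does charge move on the atoms that meet?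

I go to the saddle point. It has a single imaginary frequency of 264i cm-1. The optimised structure has lengths of 1.74 Å for C9-B5 and 2.42 Å for C4-Cl8 and 1.96 Å for B5-Cl8 at the transition state. Beside these stand a C9-B5 distance of 1.58 Å and a C4-Cl8 distance of 1.75 Å at the product end of the path, and a B5-Cl8 distance of 1.77 Å at the reactant end of the path.

Next I need a measure of progress. Bond orders are Wiberg bond orders in the IAO basis and charges are IAO charges, at B3LYP-D3(BJ)/def2-SVP. C9-B5 stands at 62% of its change in bond order at the transition state, C4-Cl8 stands at 24% of its change in bond order, and B5-Cl8 stands at 36% of its change in bond order. Which of the new bonds has come further? C9-B5 is further along than C4-Cl8 at the transition state. And the breaking bond? At the transition state, B5-Cl8 is less advanced than C9-B5.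

Where between reactant and product does this saddle point lie? On average the three forming and breaking bonds stand at 41% of their change in bond order at the transition state, and the transition state is central.

I turn to Cl8 and its two partners. Along the path C4-Cl8 and B5-Cl8 change together. What moves in the imaginary mode? Of the stretching of the three forming and breaking bonds in the imaginary mode, C4-Cl8 makes up 56%. How many stages does the path have? Along the path the bonds change in one stage.

Now the charge. On C4 I read a charge of -0.20 e on C4 at the reactant end of the path and then a charge of 0.01 e on C4 at the transition state. On Cl8 I read a charge of -0.07 e on Cl8 at the reactant end of the path and then a charge of -0.17 e on Cl8 at the transition state.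

Only the energy is left. How high is the climb? Unless something else is named, barriers are counted from the complex of the two partners and given in enthalpy, in the gas phase, at ωB97M-V/def2-TZVP//B3LYP-D3(BJ)/def2-SVP. The calculation gives a barrier that comes to 24.6 kcal/mol in enthalpy above the complex of the two partners at ωB97M-V/def2-TZVP//B3LYP-D3(BJ)/def2-SVP in the gas phase. Where does the step end? It closes with a -7.4 kcal/mol reaction energy in enthalpy between the minima at the two ends of the path at ωB97M-V/def2-TZVP//B3LYP-D3(BJ)/def2-SVP in the gas phase.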